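`C[N:6]=[N+:7]=[N-:9].c1coc([C:8]#[CH:4])n1>>C[n:6]1[n:7][n:9][c:8](-c2ncco2)[cH:4]1`

`C[N:6]=[N+:7]=[N-:9].N#Cc1cccc([C:8]#[CH:4])c1>>C[n:6]1[n:7][n:9][c:8](-c2cccc(C#N)c2)[cH:4]1`

Read from left to right, both reactions drawn here are of one class: each is a 1,3-dipolar cycloaddition of an azide to an alkyne.

The single change between the two reactions is the group on C8 of the alkyne. The oxazol-2-yl member carries an oxazole ring there, bound through the ring carbon that stands between the ring oxygen and the ring nitrogen; the 3-cyanophenyl member carries a benzene ring with a cyano group meta to the alkyne. Both members share the azide, methyl azide, a chain of three nitrogen atoms with the methyl group on N6, N7 in the centre and N9 at the free end. Both alkynes are terminal: C4 bears a hydrogen, C8 bears the varied group, and a triple bond joins the two carbons. In both members N6-C4 forms and N9-C8 forms, and the drawn reaction breaks no bond. The varied group stands directly on C8, an atom that gains a bond. Each product is a triazole, a ring of five atoms in the sequence N6, N7, N9, C8, C4, with the methyl group on N6, a hydrogen on C4 and the varied group on C8. The oxazole ring and the cyano-bearing benzene ring pass into the products intact.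

Gaps of 1.0 kcal/mol or less are left uncalled; for either member a barrier is the height above the separated molecules; no structure is optimised anew in the solvent model: the geometries are the gas-phase ones; the barriers are told in electronic energy, all of them at B3LYP-D3(BJ)/def2-SVP. In the gas phase the barrier is 13.6 kcal/mol for the oxazol-2-yl member and 14.1 kcal/mol for the 3-cyanophenyl member, a gap of 0.5 kcal/mol: too close to call. For the oxazol-2-yl member the barrier in a conductor-like polarizable continuum model of acetonitrile is 14.2 kcal/mol, for the 3-cyanophenyl member it is 15.7 kcal/mol: the oxazol-2-yl member has the lower one, by 1.5 kcal/mol. From the gas phase to the conductor-like model of acetonitrile the oxazol-2-yl member's barrier moves by +0.6 kcal/mol and the 3-cyanophenyl member's by +1.6 kcal/mol; the gap between the two, counted as the 3-cyanophenyl member's barrier less the oxazol-2-yl member's, changes from +0.5 kcal/mol to +1.5 kcal/mol, by 1.0 kcal/mol. With 420 pairs of 327 reactions of this class counted, a single barrier moves by a median of 2.0 kcal/mol, the gap of a pair by a median of 0.3 kcal/mol, signs left aside; eight of ten gaps keep within 0.8 kcal/mol; among the 226 pairs with a called gap in the gas phase the order is the same in the conductor-like model of acetonitrile for 185, the other way round for none and too close to call for 41; the count holds this pair too. If a further pair of this class is in question, the gap in the conductor-like model of acetonitrile is estimated as the gap in the gas phase, plus or minus 0.8 kcal/mol in eight cases of ten; a barrier by itself moves by 2.0 kcal/mol in the median, at least twice as far as a gap (0.3 kcal/mol); what is counted is how the change of medium carries through a pair, not the error of the continuum model. Worked on this pair: a move of 1.0 kcal/mol, beyond the 0.8 kcal/mol that eight of ten keep; and an order that cannot be called in the gas phase is called in the conductor-like model of acetonitrile: the lower barrier is the oxazol-2-yl member's.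

How often such an estimate holds was counted on some computed cases of the class; for further cases it may hold less often.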